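Let us begin at the reactant end of the path, before any bond has started to change. You have two partners in front of you, and this is the step as drawn: `CC[C:9]#[N+:7][CH2-:4].C/[CH:3]=[CH:5]\OC(F)(F)F>>CC[C:9]1=[N:7][CH2:4][C@H:5](OC(F)(F)F)[C@@H:3]1C`. The step drawn here, read from left to right, is a 1,3-dipolar cycloaddition of a nitrile ylide to an alkene.

Read the left-hand partner atom by atom. C4 is a methylene end with a formal negative charge. It is bonded to N7, which carries the formal positive charge, and N7 is joined by a triple bond to C9, which bears the ethyl group. Now the right-hand partner. C3 and C5 share the double bond; C3 bears the methyl group and C5 bears the oxygen of the trifluoromethoxy group.

Now cross the arrow and compare. Two bonds form, C9-C3 and C4-C5, while N7-C9 drops to a double bond and C3-C5 drops to a single bond. The groups stay where they were: the ethyl group on C9, the methyl group on C3, the trifluoromethoxy group on C5. The ring in the product has five members, and one of them is nitrogen. Trace it on the drawing with your finger: C9, N7, C4, C5, C3 and back to C9.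

You have the structures, so let us walk the path, and two conventions come with the walk. What follows is electronic energy at B3LYP-D3(BJ)/def2-SVP in the gas phase, with each barrier counted from the complex of the two partners, wherever nothing else is named. Bond orders are Wiberg bond orders in the IAO basis.

Keep your eye on C9 and C3, and on C4 and C5. The point at 26% of the stretch of the path in which the bonds change has an electronic energy at B3LYP-D3(BJ)/def2-SVP in the gas phase of 9.7 kcal/mol above the complex of the two partners, with 2.54 Å for C9-C3 (bond order 0.12), 2.71 Å for C4-C5 (0.11).

Where does the transition state lie? 42% of the stretch of the path in which the bonds change lies before the transition state. How high does that transition state stand? The calculation finds a barrier of 11.3 kcal/mol above the complex of the two partners, in electronic energy at B3LYP-D3(BJ)/def2-SVP in the gas phase. Right beside it stands a barrier of 11.9 kcal/mol above the complex of the two partners, in electronic energy at ωB97M-V/def2-TZVP//B3LYP-D3(BJ)/def2-SVP in the gas phase. Is that transition state early or late? Early or late is judged here by the bond orders: on average the two forming bonds have come 24% of their way at the transition state (early under 40%, late over 60%), which makes it early; the place on the way, in per cent of the stretch, is a second measure. The path runs in one stage.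

Now look again at C9 and C3, and at C4 and C5. The point at 98% of the stretch of the path in which the bonds change has an electronic energy at B3LYP-D3(BJ)/def2-SVP in the gas phase of 45.2 kcal/mol below the complex of the two partners, with 1.75 Å for C9-C3 (bond order 0.90), 1.65 Å for C4-C5 (0.94). The point at 98% of that stretch is not the path's end: its energy stands 20.2 kcal/mol above the minimum at the product end of the path. The step as a whole has a reaction energy that comes to -65.4 kcal/mol between the minima at the two ends of the path, in electronic energy at B3LYP-D3(BJ)/def2-SVP in the gas phase. On the same geometries the more reliable ωB97M-V/def2-TZVP gives this step a reaction energy of -74.2 kcal/mol.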